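The forecaster saw the structures, the bonds that change, the level, the medium and what was asked; it saw no number of the calculation. What lay in front of it can be laid out from the drawing alone. The step as drawn is `CCOC(=O)CC[C@H:3]([CH3:1])[O:6][C:5](SC)=[S:7]>>CCOC(=O)CC[CH:3]=[CH2:1].CS[C:5](=[O:6])[SH:7]`.

As drawn, from left to right, this step is a Chugaev elimination.

In the reactant, C5 bears a methylthio group, the thiocarbonyl sulfur S7 and the oxygen O6. O6 is bonded in turn to C3, a secondary carbon that holds the methyl carbon C1 and a chain of two methylene groups ending in the ethyl ester group. H1 is one of the three hydrogens on C1. H1-S7 forms, and H1-C1 and C3-O6 break. C1-C3 rises to a double bond in the terminal alkene `[CH2:1]=[CH:3]CCC(=O)OCC`. O6-C5 rises to a double bond and C5-S7 drops to a single bond in `CS[C:5](=[O:6])[SH:7]`. The atoms H1, C1, C3, O6, C5 and S7 make up the ring of six atoms at the transition state.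

The forecaster pictured one cyclic transfer of H1 with S7 as the internal base. It reasoned that an unactivated primary hydrogen on C1 would push the barrier up. The forecaster argued that a monosubstituted alkene would give less stabilization than a more substituted one. It thought that hydrogen transfer to S7 would run slightly ahead of the C3-O6 cleavage because sulfur would accept the hydrogen readily. The forecaster reasoned that C3-O6 would lag since O6 would gain stabilization only as the fragment around C5 developed. It inferred one length for H1-S7 and one for C3-O6 from this sequence. The forecaster concluded that the transition state would be central overall.

The calculation takes up these questions one at a time, with the energies to begin with. Energies are given in electronic energy at ωB97M-V/def2-TZVP//B3LYP-D3(BJ)/def2-SVP in the gas phase and a barrier is counted from the minimum at the reactant end of the path, unless something else is named. For the step as a whole, the calculation arrives at a reaction energy of 7.7 kcal/mol in electronic energy between the minima at the two ends of the path at ωB97M-V/def2-TZVP//B3LYP-D3(BJ)/def2-SVP in the gas phase. The climb to the saddle point is the next matter. On the geometries optimised at B3LYP-D3(BJ)/def2-SVP, the saddle point's and those of the minima on both sides, the barrier in electronic energy above the minimum at the reactant end of the path in the gas phase comes to 32.9 kcal/mol at B3LYP-D3(BJ)/def2-SVP, 33.3 kcal/mol at B3LYP/6-31G(d), 35.4 kcal/mol at PBE0-D3(BJ)/def2-SVP, 37.5 kcal/mol at ωB97X-D/def2-TZVP and 38.8 kcal/mol at ωB97M-V/def2-TZVP. The blind forecast of 32.0 kcal/mol for the barrier in electronic energy above the minimum at the reactant end of the path at ωB97M-V/def2-TZVP//B3LYP-D3(BJ)/def2-SVP in the gas phase turned out 6.8 kcal/mol too low.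

The geometry of the saddle point can now be read bond by bond. For the link between hydrogen and sulfur, the path ends at an H1-S7 distance of 1.36 Å at the product end of the path, and the saddle point has an H1-S7 distance of 1.84 Å at the transition state. The forecast of 1.65 Å for H1-S7 turned out 0.19 Å too short. The bond that H1 leaves starts from an H1-C1 distance of 1.10 Å at the reactant end of the path and stands at an H1-C1 distance of 1.24 Å at the transition state. The carbon-oxygen bond begins with a C3-O6 distance of 1.46 Å at the reactant end of the path and reaches a C3-O6 distance of 2.18 Å at the transition state. The forecast of 2.05 Å for C3-O6 turned out 0.13 Å too short, which counts as a hit. The optimised ring has an angle H1-C1-C3-O6 of 18° at the transition state.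

Lengths alone leave open how much bonding remains in the ring. Charges are IAO charges and bond orders are Wiberg bond orders in the IAO basis, at B3LYP-D3(BJ)/def2-SVP. The bonds that form and break stand at H1-S7 with a bond order of 0.31 at the transition state, H1-C1 with a bond order of 0.59 and C3-O6 with a bond order of 0.23. The remaining ring bonds carry C1-C3 with a bond order of 1.33, O6-C5 with a bond order of 1.54 and C5-S7 with a bond order of 1.28. The bond order of H1-C1 at the transition state, 0.59, is larger than that of C3-O6, 0.23. The oxygen that departs from C3 carries -0.31 e on O6 at the reactant end of the path and -0.45 e on O6 at the transition state.

The course of the path is what remains. The path has a single stage. Along the path C3-O6 changes before H1-S7, and along the path H1-C1 lags behind C3-O6. Along the path H1-C1 and H1-S7 change together. How far have the three bonds come at the saddle point? H1-S7 has made 33% of its change in bond order at the transition state. H1-C1 has made 39% of its change in bond order. C3-O6 has made 73% of its change in bond order. The blind forecast that hydrogen transfer to S7 would run slightly ahead of the C3-O6 cleavage does not hold: the cleavage leads. The three forming and breaking bonds have made 48% of their change in bond order on average. The blind forecast that the transition state would be central holds: the saddle point is central.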